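In `C[C:5](F)=[C:8]=O.FC(F)[CH:3]=[O:2]>>C[C@:5]1(F)[C:8](=O)[O:2][C@H:3]1C(F)F`, C5-C3 forms between the outer carbon of the ketene and the aldehyde carbon, C8-O2 forms between the central ketene carbon and the aldehyde oxygen, C5-C8 drops to a single bond, and C3-O2 drops to a single bond. No atom is lost in the process, and the two molecules end up as one. The ketene carries a methyl group and a fluorine atom on C5, and C8 bears nothing but the terminal oxygen besides C5. The aldehyde is difluoroacetaldehyde: C3 bears one hydrogen and a difluoromethyl group, whose carbon, next to C3, holds two fluorine atoms, and O2 is the carbonyl oxygen. The product contains a four-membered ring of three carbons and one oxygen. In that ring C5 is a quaternary carbon joined to both C3 and C8; O2 links C3 to C8, and C8 is now a carbonyl carbon with its oxygen outside the ring.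

This reaction's class has a card (the numbers of one class's reactions, counted together), which rests on 43 reactions of our own computing; each is, as drawn, a [2+2] cycloaddition of a ketene with a carbonyl compound to a beta-lactone; they all pair dichloroketene, or a ketene with a methyl group and a further group on its end carbon, with an aliphatic aldehyde. The setting: electronic energy, ωB97M-V/def2-TZVP//B3LYP-D3(BJ)/def2-SVP, the gas phase; a barrier is measured from the separated molecules. From 14.8 kcal/mol to 26.1 kcal/mol run the middle eight tenths of the card's barriers; the median of all is 20.5 kcal/mol. For a member left out, the estimate by the others' median lies 3.4 kcal/mol from its calculated barrier on the mean; it comes within two kcal/mol for 37% of the members. For this reaction the estimate, the median of the other members, is 20.3 kcal/mol. Computed for this reaction itself, the barrier is 20.5 kcal/mol. This barrier lies inside the span in which eight of ten of the card's barriers lie. The estimate stands 0.2 kcal/mol too low, which is smaller than the 3.4 kcal/mol that the card errs by on the mean. At the saddle point, C5-C3: between 2.11 Å and 2.60 Å in eight of ten of the card's reactions, 2.39 Å by the card's estimate, 2.47 Å in the calculation; C8-O2: between 1.58 Å and 2.08 Å in eight of ten of the card's reactions, 1.86 Å by the card's estimate, 1.77 Å in the calculation.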